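Which bonds have to be made and which broken between the labelled atoms of `[CH:5]#[N+:6][O-:3].Fc1ccc([C:4](c2ccccc2)=[S:9])cc1>>Fc1ccc([C@@:4]2(c3ccccc3)[O:3][N:6]=[CH:5][S:9]2)cc1`? As drawn, from left to right, this step is a 1,3-dipolar cycloaddition of a nitrile oxide to a thiocarbonyl group.

Two bonds form: C5-S9 and O3-C4. Neither pair of atoms is joined in the separate reactants. No pair of atoms bonded on the left stands apart on the right, so nothing is cut through entirely.

What are the two molecules on the left? The nitrile oxide `[CH:5]#[N+:6][O-:3]` is a chain of three heavy atoms: C5 carries one hydrogen and a triple bond to N6, N6 bears a formal positive charge, and O3, bonded to N6, bears a formal negative charge. The thioketone `Fc1ccc([C:4](=[S:9])c2ccccc2)cc1` has its double bond between C4 and S9. C4 also carries a phenyl ring and a second benzene ring, which has a fluorine para to C4.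

What becomes of the multiple bonds? S9-C4 drops to a single bond. The triple bond C5-N6 of the left side stands as a double bond on the right.

What is the molecule on the right? The product `Fc1ccc([C@@:4]2(c3ccccc3)[O:3][N:6]=[CH:5][S:9]2)cc1` is a neutral heterocycle with a ring of five atoms and no formal charges. Its C4 has four different neighbours: O3, S9, the phenyl ring and the fluorinated ring. C4 is a stereocentre, and the drawing shows one mirror form.

The geometries come from B3LYP-D3(BJ)/def2-SVP and stay the same at both levels; the energies are electronic, in the gas phase; a reaction energy is the difference between the separate, relaxed molecules of the two sides. The reaction energy of this step is -26.6 kcal/mol at B3LYP/def2-SVP, -33.2 kcal/mol at B3LYP-D3(BJ)/def2-SVP: a shift of -6.6 kcal/mol. Within the class, over 74 counted steps, shifts run from -8.0 kcal/mol to -5.5 kcal/mol in eight cases of ten, with a median of -6.9 kcal/mol; this step is not among those counted; it lies inside that span. On a further step of the class, the reaction energy at B3LYP-D3(BJ)/def2-SVP is estimated as the one at B3LYP/def2-SVP less 6.9 kcal/mol; 1.4 kcal/mol is the margin (how far that span reaches from its median); what the margin covers is the shift's spread among the counted steps, not the error of either level. This step by the rule: -26.6 kcal/mol less 6.9 kcal/mol comes to -33.5 kcal/mol, where B3LYP-D3(BJ)/def2-SVP gives -33.2 kcal/mol, a gap of 0.3 kcal/mol, inside the margin; if the 6.9 kcal/mol is left out, the gap comes to 6.6 kcal/mol. On the same geometries the more reliable ωB97M-V/def2-TZVP gives this step a reaction energy of -41.6 kcal/mol.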